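The reactant end of the path holds two molecules, the azide `Clc1ccc([N:6]=[N+:4]=[N-:9])cc1` and the alkene `CO[CH:3]=[CH2:7]`. The step as drawn runs `Clc1ccc([N:6]=[N+:4]=[N-:9])cc1.CO[CH:3]=[CH2:7]>>CO[C@H:3]1[N:9]=[N:4][N:6](c2ccc(Cl)cc2)[CH2:7]1`. The step drawn here, read from left to right, is a 1,3-dipolar cycloaddition of an azide to an alkene.

In the azide a chain of three nitrogens is attached to a benzene ring that carries chlorine para to the chain. N6 is the nitrogen on the ring, N4 stands in the middle of the chain with the formal positive charge, and N9 stands at the open end with the formal negative charge. In the alkene C3 carries the methoxy group and C7 is a methylene end.

Two bonds form: N6-C7 joins the ring-bearing nitrogen to the methylene end, and N9-C3 joins the open end of the chain to the carbon with the methoxy group. C3-C7 drops to a single bond. N6-N4 drops to a single bond as well. The product `CO[C@@H:3]1[CH2:7][N:6](c2ccc(Cl)cc2)[N:4]=[N:9]1` holds a five-membered ring of three nitrogens and two carbons, with N6 still bearing the chlorophenyl ring, C3 still bearing the methoxy group, and no formal charge left on any atom.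

Energies and bond orders come next. What follows is electronic energy at B3LYP-D3(BJ)/def2-SVP in the gas phase, with each barrier counted from the complex of the two partners, wherever nothing else is named. The bond orders are of Wiberg's kind, in the IAO basis. N6-C7 and N9-C3 are the bonds to look at: once 3% of the stretch of the path in which the bonds change lies behind, the electronic energy at B3LYP-D3(BJ)/def2-SVP in the gas phase has come to 12.4 kcal/mol above the complex of the two partners; N6-C7 measures 2.51 Å (bond order 0.06), N9-C3 measures 2.62 Å (0.05).

Where on the path does the transition state lie? 44% of the stretch of the path in which the bonds change lies before the transition state. In the calculation this saddle point carries a 22.0 kcal/mol barrier above the complex of the two partners, in electronic energy at B3LYP-D3(BJ)/def2-SVP in the gas phase. Beside it stands a 26.3 kcal/mol barrier above the complex of the two partners, in electronic energy at ωB97M-V/def2-TZVP//B3LYP-D3(BJ)/def2-SVP in the gas phase.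

How far have the two forming bonds come at the transition state? The two forming bonds have made 35% of their change in bond order at the transition state, on average: by that measure (under 40% early, over 60% late) it is early; where it lies on the way, in per cent of the stretch, is another measure.

Do N6-C7 and N9-C3 change one after the other, or together? Along the path N9-C3 and N6-C7 change together. N6-C7 has made half of its change by 55% of the stretch of the path in which the bonds change, and N9-C3 has made half of its change by 55% of that stretch. Along the path the bonds change in one stage.

Then look at N6-C7 and N9-C3 again: once 77% of the stretch of the path in which the bonds change lies behind, the electronic energy at B3LYP-D3(BJ)/def2-SVP in the gas phase has come to 7.8 kcal/mol above the complex of the two partners; N6-C7 measures 1.79 Å (bond order 0.75), N9-C3 measures 1.80 Å (0.73).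

At 77% of that stretch the path is not yet at its end: the energy there lies 29.3 kcal/mol above the minimum at the product end of the path. The step has a reaction energy that comes to -21.5 kcal/mol between the minima at the two ends of the path, in electronic energy at B3LYP-D3(BJ)/def2-SVP in the gas phase.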